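Which atoms make up the ring in which the bonds change in `C[C:1](C)(C)[B:2]1OCCO1.C[C:3](=[O:4])[OH:9]>>C[CH:1](C)C.C[C:3]([O:4][B:2]1OCCO1)=[O:9]`? At the saddle point the reacting atoms form a ring of six atoms: boron B2, carbonyl oxygen O4, carbonyl carbon C3, hydroxyl oxygen O9, hydrogen H9 and tert-butyl carbon C1, in that order around the ring.

What does each reactant bring to it? The boron compound has a ring of five atoms as drawn: boron, two oxygens and two carbons. Its boron also carries the tert-butyl group, bound through C1, so boron has three neighbours: two ring oxygens and C1. Acetic acid brings C3, doubly bound to O4 and singly bound to O9, and O9 carries H9. Neither reactant bears a formal charge.

What happens at boron? B2-C1 breaks and B2-O4 forms in the same step. Boron keeps its count of three neighbours, and all three are now oxygens: the two of its five-membered ring and O4.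

Where does the hydrogen go? H9-O9 breaks and C1-H9 forms. C1 ends with its three methyl groups and the former H9, and that structure is isobutane, one of the two products.

What becomes of the acid's carbon? C3-O4 drops to a single bond and O9-C3 rises to a double bond. The two oxygens trade roles as drawn: O4 ends bound to boron, and O9 ends as the carbonyl oxygen. The other product is thus an acetoxy group on the boron of the five-membered ring, whose bonds stay as drawn on both sides.

All six changes lie on the ring of the saddle point: two bonds form, two break and two change their order.

Each number in a solvent rests on single points at the gas-phase geometries, in electronic energy at B3LYP-D3(BJ)/def2-SVP, and is set against the gas phase; the barrier is counted from the complex of the two partners; up to 0.5 kcal/mol counts as about the same. The calculation gives a barrier of 42.6 kcal/mol in the gas phase. Acetonitrile lowers the barrier by 0.8 kcal/mol in the conductor-like model and lowers it by 0.8 kcal/mol in SMD. Toluene lowers the barrier by 0.4 kcal/mol in the conductor-like model and lowers it by 0.3 kcal/mol in SMD: both count as about the same as in the gas phase. Between the two solvents in the conductor-like model the barrier differs by 0.4 kcal/mol, which counts as about the same.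

By charge is meant the IAO charge. The named atoms are B2, C1 of the tert-butyl group, and H9, C3, O4 and O9 of the acid as drawn; at them B2-O4 and C1-H9 form, B2-C1 and H9-O9 break, C3-O4 drops to a single bond and O9-C3 rises to a double bond. The named atoms bear 0.16 e less charge, whatever its sign, at the transition state than at the reactant end of the path. Take 100 steps computed alike whose named atoms bear over 0.10 e less charge, signs aside, at the transition state: acetonitrile in the conductor-like model lowers the barrier in 31 of them, leaves it about the same in 35 and raises it in 34; this step is among the 31 with the lower barrier; in SMD acetonitrile lowers this step's barrier.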